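Which bonds are made and broken in `CC[C@@H]1[C@@H]2[CH2:6][C@@H:8]2[O:2]1>>CC[C@@H]1[C@H]([CH3:6])[C-:8]=[O+:2]1`, what barrier does the step have, and where does it stand among the steps of its class?

C6-H8 has to form, C8-H8 and C8-C6 have to break, and O2-C8 rises to a double bond. A class means here the same pattern of bonds that form, break or change their order, between the same elements; its members are steps of two public data sets, computed anew.

Take the reactant, `CC[C@H]1[O:2][C@H:8]2[CH2:6][C@H]21`, piece by piece. It is a neutral bicyclic ether with five ring atoms: a four-membered ring of one oxygen and three carbons is fused to a three-membered ring of carbons, and the two rings share one carbon-carbon bond. O2 is the ring oxygen, bonded to C8 and to the carbon that bears the ethyl group. C8 is one of the two ring-fusion carbons, and it carries O2, the hydrogen H8, C6 and the other ring-fusion carbon. C6 is the methylene carbon of the three-membered ring, bonded to C8 and to that other ring-fusion carbon. The ethyl-bearing carbon and the other ring-fusion carbon each hold one hydrogen, and the ethyl group stands on the carbon next to O2.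

In the product, `CC[C@H]1[O+:2]=[C-:8][C@H]1[CH3:6]`, the three-membered ring is gone and the four-membered ring remains, now with a double bond between O2 and C8. C6 is a methyl group on the former ring-fusion carbon, O2 bears a formal positive charge, and C8 bears a formal negative charge and has lost its hydrogen. At the saddle point, C6, H8 and C8 form a ring of three atoms, and O2-C8 lies outside it.

Electronic energies in the gas phase, barriers from the minimum at the reactant end of the path; both levels on geometries from B3LYP-D3(BJ)/def2-SVP. The barrier of this step: 57.2 kcal/mol at M06-2X/def2-TZVP; 55.0 kcal/mol at ωB97M-V/def2-TZVP; the move, -2.2 kcal/mol. Among the 223 steps of its class computed alike the median move is -0.8 kcal/mol; between -2.2 kcal/mol and -0.2 kcal/mol lie eight of ten: this step lies at the lower edge of that span. Add the class's median to a barrier at M06-2X/def2-TZVP: in eight of ten or more of these steps the sum lay within 1.4 kcal/mol of the barrier at ωB97M-V/def2-TZVP; on a next step of the class allow for as much. For this step the sum is 56.4 kcal/mol and the barrier at ωB97M-V/def2-TZVP 55.0 kcal/mol: 1.4 kcal/mol apart, within the allowance; with nothing added the two barriers lie 2.2 kcal/mol apart; this step is one of the 223 steps counted.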